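What changes in `CC[C:4](CC=O)([CH2:6]C)[S@:1](C)=[O:9]>>CC/[C:4](CC=O)=[CH:6]/C.C[S:1][OH:9]`, and how high is its barrier?

Start with the bonds: H6-O9 forms, while H6-C6 and C4-S1 break. As drawn, from left to right, this step is a sulfoxide syn elimination. The reactant `CC[C:4]([CH2:6]C)(CC=O)[S@:1](C)=[O:9]` is a sulfoxide with an aldehyde at the end of one arm. S1 carries a methyl group, the sulfoxide oxygen O9 and C4, and it is a stereogenic centre as drawn. C4 is a quaternary carbon: besides S1 it holds an ethyl group, C6, and a methylene group that leads to the aldehyde carbon. C6 is a methylene carbon with a methyl group on it, and H6 is one of its two hydrogens. Two molecules come out. In `C/[CH:6]=[C:4](/CC)CC=O`, C6-C4 rises to a double bond; C4 now bears the ethyl group and the aldehyde arm, and C6 bears the methyl group and one hydrogen, with ethyl and methyl trans across the new double bond. In `C[S:1][OH:9]`, S1-O9 drops to a single bond; S1 bears its methyl group and O9, and O9 bears the former H6.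

The geometries come from B3LYP-D3(BJ)/def2-SVP; the barriers, electronic energies in the gas phase, count from the reactant at its lowest located minimum. At B3LYP-D3(BJ)/def2-SVP this step's barrier is 21.5 kcal/mol, at ωB97M-V/def2-TZVP 33.5 kcal/mol: a move by +12.0 kcal/mol. The moves of 121 steps computed alike in its class have the median +12.1 kcal/mol; eight of ten of those steps lie between +10.0 kcal/mol and +14.5 kcal/mol: this step lies inside that span. The ωB97M-V/def2-TZVP barrier of a next step computed alike is estimated from its B3LYP-D3(BJ)/def2-SVP barrier by adding the class's median, and 2.4 kcal/mol is the allowance: in the class itself that held for eight of ten or more of the steps. This step's own barriers, 21.5 kcal/mol at B3LYP-D3(BJ)/def2-SVP and 33.5 kcal/mol at ωB97M-V/def2-TZVP, differ by 12.0 kcal/mol; the sum with the median is 33.6 kcal/mol, 0.1 kcal/mol the distance left: within the allowance. This step is not among the 121 steps counted.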